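`C/[N:2]=[N+:9](\C)[N-:6]C(=O)C(F)(F)F.CC(=O)O[CH:4]=[CH2:8]>>CC(=O)O[C@@H:4]1[N:2](C)[N:9](C)[N:6](C(=O)C(F)(F)F)[CH2:8]1`

`C/[N:2]=[N+:9](\C)[N-:6]C(=O)C(F)(F)F.C[CH:4]=[CH2:8]>>C[N:2]1[N:9](C)[N:6](C(=O)C(F)(F)F)[CH2:8][C@H:4]1C`

The two reactions shown share their class: either one, taken from left to right as drawn, is a 1,3-dipolar cycloaddition of an azimine to an alkene.

Both reactions start from the same azimine, a chain of three nitrogens, N2, N9 and N6, with a methyl group on N2, another on N9 and a trifluoroacetyl group on N6. It is drawn with a double bond between N2 and N9, a formal plus charge on N9 and a formal minus charge on N6. Its partner on the left-hand side is an alkene, with C4 double-bonded to C8, and C8 is a methylene end. In the acetoxy member that alkene is vinyl acetate; in the methyl member it is propene.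

On the right-hand side of each reaction stands a single molecule, a five-membered ring of N2, N9, N6, C8 and C4. Two new bonds appear there: N2-C4 and N6-C8. N2-N9 drops to a single bond, and C4-C8 drops to a single bond. Both formal charges are gone.

The one group that is changed sits on C4: acetoxy in the acetoxy member, joined through its ester oxygen, and methyl in the methyl member. On both sides of each reaction it stands directly on an atom whose bonds change. On the left, C4 is the alkene carbon that bears it. On the right, C4 is the ring carbon bonded to N2 and C8, and the group stands on that carbon, next to N2 and C8.

The four reaction energies are electronic energies, computed for the gas phase; structures are not part of the comparison: reactants and products are those optimised at B3LYP-D3(BJ)/def2-SVP for both levels; both reaction energies are defined alike: the difference between the separate, relaxed molecules of the two sides, with the left-hand side subtracted; lower means more negative or less positive, and a lower member is named only where the two differ by more than 1.0 kcal/mol.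

At B3LYP-D3(BJ)/def2-SVP the reaction energy of the acetoxy member is -48.1 kcal/mol and that of the methyl member -44.8 kcal/mol, so that the acetoxy member lies 3.3 kcal/mol lower.

The acetoxy member has a reaction energy of -37.6 kcal/mol at B3LYP-D3(BJ)/def2-TZVP, the methyl member one of -34.9 kcal/mol; the two differ by 2.7 kcal/mol, with the acetoxy member the lower.

Subtracting the acetoxy member's reaction energy from the methyl member's gives the energy of a formal exchange: the methyl member's reaction forwards, the acetoxy member's backwards.

As the level changes, the acetoxy member's reaction energy shifts by +10.5 kcal/mol, the methyl member's by +9.9 kcal/mol; with its sign, the difference is +3.3 kcal/mol before and +2.7 kcal/mol after the change, 0.6 kcal/mol apart.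

For this class the count runs over 289 pairs, which draw on 214 reactions: the median sizes are 10.1 kcal/mol for the shift of a reaction energy and 0.6 kcal/mol for the change of a difference; in eight pairs out of ten the change stays at 1.4 kcal/mol or less; ranking is possible at B3LYP-D3(BJ)/def2-SVP for 224 pairs: at B3LYP-D3(BJ)/def2-TZVP the ranking comes out the same in 201, opposite in 1, too close to call in 22; this pair was itself counted.

Given a further pair from this class, estimate the difference at B3LYP-D3(BJ)/def2-TZVP by the one at B3LYP-D3(BJ)/def2-SVP; eight times out of ten the two lie within 1.4 kcal/mol; of the 224 ranked pairs the ranking survives in 201; the 0.6 kcal/mol of a difference compares with 10.1 kcal/mol for a reaction energy on its own: at least double; what is measured is the change of level, not the error of either level.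

In this pair the difference changes by 0.6 kcal/mol, within the rule's 1.4 kcal/mol; the ranking is the same both times: the acetoxy member lies lower at B3LYP-D3(BJ)/def2-SVP and at B3LYP-D3(BJ)/def2-TZVP.

How often such an estimate holds was counted on some computed cases of the class; for further cases it may hold less often.

On the same geometries the more reliable ωB97M-V/def2-TZVP gives reaction energies of -48.9 kcal/mol for the acetoxy member and -45.6 kcal/mol for the methyl member.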